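Student: Which bonds have to be made and broken in `CC[C:5](=[CH2:3])[CH2:1][N+:2](C)(C)[O-:4]>>CC[C:5]([CH2:3][O:4][N:2](C)C)=[CH2:1]`, and what does each side look like?

Tutor: C3-O4 has to form and C1-N2 has to break. The step drawn here, read from left to right, is a [2,3]-Meisenheimer rearrangement of an allylic amine oxide. The reactant `[CH2:3]=[C:5](CC)[CH2:1][N+:2](C)(C)[O-:4]` is a neutral molecule with two formal charges, a plus on N2 and a minus on O4. N2 carries two methyl groups as well as C1. In this molecule, C3 is the methylene end of the double bond, and C1 is the methylene group that joins C5 to N2. C5, the middle carbon of the allyl unit, bears an ethyl group. C3-C5 drops to a single bond, and C5-C1 rises to a double bond. The product `[CH2:1]=[C:5](CC)[CH2:3][O:4][N:2](C)C` carries no formal charge at all. Here O4 is bonded to C3, which links the oxygen to the allyl unit, and C1 has become the methylene end of the double bond.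

The geometries, the harmonic frequencies and the energies all come from one level, B3LYP-D3(BJ)/def2-SVP in the gas phase; throughout this class one molecule becomes another; for both reaction energies the reactant side's energy is taken off the product side's: a difference between the reactant and the product, each at its lowest located minimum; each species counts as an ideal gas at 1 atm, 298.15 K; what is called the entropy term is minus the temperature times the change of entropy: plus where entropy is lost, minus where it is gained. The electronic reaction energy of this step, -14.4 kcal/mol, becomes -16.6 kcal/mol in free energy: the correction amounts to -2.2 kcal/mol. -1.8 kcal/mol is the entropy term by itself: with the count of molecules unchanged, translation carries over and rotation nearly so; the remaining -0.4 kcal/mol of the correction comes from zero-point energy and thermal enthalpy. Over 17,607 computed steps of every class in which one molecule becomes another (up to 26 non-hydrogen atoms), the correction has a median of +0.1 kcal/mol, and four in five lie between -1.6 kcal/mol and +3.1 kcal/mol; where no class is known, the rule by the count of molecules adds nothing to the electronic reaction energy; keep a margin of 3.0 kcal/mol. Counting this class alone, 91 steps give a median correction of -1.8 kcal/mol, four in five between -2.5 kcal/mol and -1.0 kcal/mol; the step told here stands inside that range. On a further step of the class the estimate of the reaction energy in free energy is its electronic reaction energy less 1.8 kcal/mol, with a margin of 0.8 kcal/mol (that range's widest reach from the median: at least four in five of the counted corrections are inside that margin); what the margin covers is the correction's spread, not the error of a reaction energy. This step by the count of molecules: -14.4 kcal/mol unchanged, against -16.6 kcal/mol from the calculation, a gap of 2.2 kcal/mol, inside the count's margin of 3.0 kcal/mol. The class's rule on this step: -14.4 kcal/mol less 1.8 kcal/mol gives -16.2 kcal/mol, which lies 0.4 kcal/mol from the computed -16.6 kcal/mol, inside the class's margin of 0.8 kcal/mol; on this step the class's rule is the closer of the two.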